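`c1([c:4]([NH:5][C:2]([CH3:1])=[O:3])nc2c(c1)c(C)nc(C)n2)-c1c(cccc1)C`

The part that moves is C2-N5, the bond between the carbonyl carbon of an acetyl group and the amide nitrogen, and we draw the whole molecule around it: `c1([c:4]([NH:5][C:2]([CH3:1])=[O:3])nc2c(c1)c(C)nc(C)n2)-c1c(cccc1)C`. No bond forms or breaks: this is a rotation around the carbon-nitrogen bond in an N-aryl amide. Let us walk round that bond. C2 carries the methyl carbon C1 and the carbonyl oxygen O3; N5 carries H5 and the ring carbon C4. Those are the four atoms we track, two at each end of the bond. C4 belongs to a pyridine ring fused to a pyrimidine ring, and the pyrimidine ring bears methyl groups. On one flank of C4 lies the ring nitrogen; on the other lies a ring carbon holding a phenyl ring, which has its own methyl group on the carbon beside its point of attachment. Both geometries and energies were produced by OrbMol v2, a neural network potential. The drawing gives us connections and leaves the motion open, and we put the open points on the board as questions. Which groups trade sides across C2-N5? How far do the torsions swing? Does C2-N5 stretch on the way up? Does N5 stay in the plane of its neighbours? Do the carbonyl and the methyl on C2 take part? Do the fused rings sit still while the amide turns? What does the trip cost, and does the far side lie at the same energy?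

We begin with the sides. At the start H5 stands on the side of O3, and at the end C4 does. At the transition state the torsion O3-C2-N5-H5 comes to 86°; it is about 0° at the start and about 160° at the end. The torsion O3-C2-N5-C4 is about 180° at the start, -61° in the transition state and about -5° at the end. Now we put a ruler on the moving bond. C2-N5 is 1.45 Å in the transition structure, against 1.40 Å at the start and 1.39 Å at the end. We turn to the nitrogen. The total of the bond angles around N5 reads about 350° at the saddle, against 360° at the start and 358° at the end. Just one of the two ways over the top was calculated. Out on the acetyl group we read two further distances. C2-O3 is 1.20 Å at the transition state, against 1.21 Å at the start and 1.20 Å at the end. C2-C1 is 1.50 Å at the start, 1.49 Å at the transition state and 1.51 Å at the end. Now we look across N5 to the fused rings. A turn about N5-C4 comes with the motion. OrbMol v2 approximates ωB97M-V in def2-TZVPD. With the shape on the board, we move to the energy column. Gas-phase electronic energy is meant, counted from the starting minimum. The first entry is an 11.9 kcal/mol barrier. The path was followed from a single initial conformer. The second minimum sits 5.8 kcal/mol above the first. The last entry is a return barrier of 6.1 kcal/mol.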